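The forecaster could see the structures and the bonds that change. It could see no number from the calculation. The step as drawn is `C[N:1]1[C:4](=[O:8])[C:10](=[O:5])[C:9](C=O)=[C:3]1C(F)(F)F>>C/[N:1]=[C:3](\C(F)(F)F)[C:9](C=O)=[C:10]=[O:5].[C-:4]#[O+:8]`. As drawn, from left to right, this step is a loss of carbon monoxide from a pyrrole-2,3-dione to an imidoylketene.

Read the left side as a five-membered ring of N1, C4, C10, C9 and C3. N1 bears a methyl group, C3 bears the trifluoromethyl group and C9 bears the formyl group. C4 and C10 are neighbouring carbonyl carbons, with O8 on C4 and O5 on C10. Two bonds break, N1-C4 and C4-C10, so C4 leaves the ring with O8 as carbon monoxide. The other four ring atoms open into a chain. N1-C3 rises to a double bond, C9-C3 drops to a single bond and C10-C9 rises to a double bond, while C4-O8 rises to a triple bond. C10 ends up as the central carbon of the ketene on the right.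

The forecaster reasoned that C4-C10 would stretch a long way at the transition state because it joined two adjacent carbonyl carbons. The forecaster judged N1-C4 to be an amide link with strong delocalisation of the nitrogen lone pair into the C4 carbonyl. It reasoned that N1-C4 would resist stretching and stay fairly short. The forecaster reasoned that the trifluoromethyl and formyl groups would stabilise the incipient ketene and imine. It thought that carbon monoxide would have to leave against the amide conjugation. The forecaster judged that both effects should decide the height of the barrier. The forecaster pictured one bond largely broken and the other only slightly stretched at the saddle point, with the product framework only partly formed. It concluded that the transition state would be central.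

Now to the calculated structures. The ring starts out with N1-C4 at 1.41 Å at the reactant end of the path and C4-C10 at 1.55 Å. Along the path the bonds change in one stage. The saddle point on that path has a single imaginary frequency of 197i cm-1. On the side of N1 the leaving carbon stands with N1-C4 at 2.15 Å at the transition state. The forecast of 1.62 Å for N1-C4 is 0.53 Å shorter than the calculated value. On the side of C10 it stands with C4-C10 at 2.18 Å. The forecast of 2.25 Å for C4-C10 is 0.07 Å longer than the calculated value and counts as a hit. N1-C4 makes up 40% of the stretching of the two breaking bonds in the imaginary mode, and C4-C10 makes up 60% of the stretching of the two breaking bonds in the imaginary mode.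

Next, the bonding. Bond orders are Wiberg bond orders in the IAO basis and charges are IAO charges, at B3LYP-D3(BJ)/def2-SVP. The bond order of N1-C4 at the transition state, 0.27, and that of C4-C10, 0.29, are about the same. The chain that opens up carries a bond order of 1.78 for N1-C3 at the transition state, a bond order of 1.41 for C10-C9 and a bond order of 1.08 for C9-C3. The two carbonyl groups carry a bond order of 2.37 for C4-O8 and a bond order of 2.00 for C10-O5. N1-C4 stands at 77% of its change in bond order, and C4-C10 stands at 67% of its change in bond order. On average the two breaking bonds stand at 72% of their change in bond order. The blind forecast that the transition state would be central does not hold: the saddle point is late.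

The energy remains. What follows is electronic energy at ωB97M-V/def2-TZVP on geometries from B3LYP-D3(BJ)/def2-SVP in the gas phase wherever nothing else is named, with each barrier counted from the minimum at the reactant end of the path. Between the ring and its two products stands a reaction energy of 22.6 kcal/mol in electronic energy between the minima at the two ends of the path at ωB97M-V/def2-TZVP//B3LYP-D3(BJ)/def2-SVP in the gas phase. The climb out of the ring comes to a 39.0 kcal/mol barrier in electronic energy above the minimum at the reactant end of the path at ωB97M-V/def2-TZVP//B3LYP-D3(BJ)/def2-SVP in the gas phase. The blind forecast of 33.0 kcal/mol for the barrier in electronic energy above the minimum at the reactant end of the path at ωB97M-V/def2-TZVP//B3LYP-D3(BJ)/def2-SVP in the gas phase lies 6.0 kcal/mol under the calculated value.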